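What bonds change in the step `C[C:1](=[O:9])[N:7](c1ccc(F)cc1)[SiH3:3]>>C/[C:1]([O:9][SiH3:3])=[N:7]\c1ccc(F)cc1`, and what barrier does the calculation give for it?

Si3-O9 has to be made and Si3-N7 has to be broken. The step drawn here, read from left to right, is a 1,3-shift of a silyl group from nitrogen to oxygen.

The reactant is a neutral amide. Its carbonyl carbon C1 carries a methyl group, the double bond to O9 and the single bond to N7. N7 carries three groups: C1, the silyl group through Si3, and a para-fluorophenyl group, a six-membered ring with the fluorine on the ring carbon opposite the one joined to N7. Si3 carries three hydrogens besides N7. O9 is bonded to C1 alone. N7, C1 and O9 form an open three-atom chain, and its two ends are the atoms that bear Si3 on the two sides of the reaction. In the same step, two bonds of that chain change order: N7-C1 rises to a double bond and C1-O9 drops to a single bond. The methyl group, the ring with its fluorine and the three hydrogens on Si3 keep their bonds as drawn. Reactant and product hold the same atoms, and both structures are neutral. The product is a silyl imidate: O9 now bears Si3, and N7 now bears C1 and the para-fluorophenyl group.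

Counted from the reactant at its lowest located minimum: electronic energies, gas phase, geometries from B3LYP-D3(BJ)/def2-SVP throughout. 11.3 kcal/mol at B3LYP/def2-SVP, 12.5 kcal/mol at B3LYP-D3(BJ)/def2-SVP: this step's barrier moves by +1.2 kcal/mol between the two. Over 105 steps of the class, computed alike, that change has a median of +1.0 kcal/mol; its middle eight tenths run from +0.5 kcal/mol to +1.4 kcal/mol: this step lies inside that span. Add the class's median to a barrier at B3LYP/def2-SVP: in eight of ten or more of these steps the sum lay within 0.5 kcal/mol of the barrier at B3LYP-D3(BJ)/def2-SVP; on a next step of the class allow for as much. For this step too the sum came within the allowance: 12.3 kcal/mol, 0.2 kcal/mol from its barrier at B3LYP-D3(BJ)/def2-SVP; without the median added the miss is 1.2 kcal/mol; this step is itself among the 105 steps counted.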